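`O=[C:3]1[CH2:9][C@:7](c2ccccc2)(c2ccccc2F)[O:4]1>>O=[C:3]=[O:4].Fc1ccccc1[C:7](c1ccccc1)=[CH2:9]` is the 2-fluorophenyl member, `O=[C:3]1[CH2:9][C@:7](c2ccccc2)(c2cccnc2)[O:4]1>>O=[C:3]=[O:4].c1ccc([C:7](c2cccnc2)=[CH2:9])cc1` the 3-pyridyl member. The two reactions shown share their class: either one, taken from left to right as drawn, is a loss of carbon dioxide from a beta-lactone ([2+2] cycloreversion to an alkene).

One thing differs between the two drawings: the group on C7, a 2-fluorophenyl group in the 2-fluorophenyl member and a 3-pyridyl group in the 3-pyridyl member. Left-hand side of each reaction: one molecule, with a four-membered lactone ring. The ring runs C3, C9, C7, O4 and back to C3. C3 is the carbonyl carbon, C9 is a methylene carbon, and C7 carries a phenyl group and the varied group. Right-hand side of each: two molecules. One is carbon dioxide, made of C3, O4 and the carbonyl oxygen. The other is an alkene whose double-bonded carbons are C7 and C9, with C9 as a methylene end. Two ring bonds are gone: C9-C3 breaks and C7-O4 breaks. On the right-hand side, C9-C7 rises to a double bond and O4-C3 rises to a double bond. The varied group is bonded to C7 on both sides, so it stands directly on an atom whose bonds change: a ring atom on the left, an alkene carbon on the right. In the 2-fluorophenyl group, the fluorine is on the ring carbon next to the one bonded to C7. In the 3-pyridyl group, one ring carbon lies between the nitrogen and the ring carbon bonded to C7.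

Neither the kind of energy nor the medium changes: each number is an electronic reaction energy in the gas phase; for both members the reaction energy is taken between the separate, relaxed molecules of the two sides, right-hand side less left-hand side; a difference of 1.0 kcal/mol or less is too close to call; above that, the lower reaction energy is the more negative or less positive one; the structures of reactants and products were optimised once, at B3LYP-D3(BJ)/def2-SVP, and both levels use them.

The reaction energies at B3LYP-D3(BJ)/def2-SVP are -9.8 kcal/mol (the 2-fluorophenyl member) and -12.2 kcal/mol (the 3-pyridyl member); the difference comes to 2.4 kcal/mol, and the lower value belongs to the 3-pyridyl member.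

For the reaction energy at ωB97M-V/def2-TZVP the calculation returns -9.2 kcal/mol for the 2-fluorophenyl member and -10.8 kcal/mol for the 3-pyridyl member; the 3-pyridyl member's reaction energy is the lower of the two, by 1.6 kcal/mol.

On paper, the 3-pyridyl member's reaction forwards and the 2-fluorophenyl member's backwards add up to an exchange, whose energy is the 3-pyridyl member's reaction energy less the 2-fluorophenyl member's.

The step from B3LYP-D3(BJ)/def2-SVP to ωB97M-V/def2-TZVP changes the reaction energy of the 2-fluorophenyl member by +0.6 kcal/mol and that of the 3-pyridyl member by +1.4 kcal/mol; the difference between the two changes by 0.8 kcal/mol, from -2.4 kcal/mol to -1.6 kcal/mol.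

The count for this class covers 196 pairs built from 106 reactions: the median shift of a reaction energy is 1.2 kcal/mol in size, the median change of a difference 0.5 kcal/mol; eight in ten differences change by 0.9 kcal/mol or less; 140 pairs can be ranked at B3LYP-D3(BJ)/def2-SVP, and at ωB97M-V/def2-TZVP the ranking is unchanged in 132, reversed in none and lost, as too close, in 8; the pairs counted for the class include this pair.

In the case of one more pair from this class, take the difference at ωB97M-V/def2-TZVP to be its value at B3LYP-D3(BJ)/def2-SVP: within 0.9 kcal/mol of that value eight times out of ten; in 132 of the 140 ranked pairs the lower member stays the same; one reaction energy alone shifts by 1.2 kcal/mol in the median, at least double the 0.5 kcal/mol of a difference; what is measured is the change of level, not the error of either level.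

Carried over unchanged, this pair's difference would be off by 0.8 kcal/mol, within the 0.9 kcal/mol allowed; at B3LYP-D3(BJ)/def2-SVP as at ωB97M-V/def2-TZVP, the lower reaction energy belongs to the 3-pyridyl member.

How often such an estimate holds was counted on some computed cases of the class; for further cases it may hold less often.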